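`Br[C:9]#[N+:6][O-:8].CC[C:2](C)=[CH2:7]>>CC[C@@:2]1(C)[C:9](Br)=[N:6][O:8][CH2:7]1`

`CC[C:9]#[N+:6][O-:8].CC[C:2](C)=[CH2:7]>>CC[C:9]1=[N:6][O:8][CH2:7][C@:2]1(C)CC`

The two reactions drawn here belong to one class: read from left to right, each is a 1,3-dipolar cycloaddition of a nitrile oxide to an alkene.

The alkene is the same in the bromo member and the ethyl member: a terminal alkene with a C2-C7 double bond, in which C7 is a methylene end and C2 carries a methyl group and an ethyl group. The nitrile oxide reacts through the same three atoms in both, the chain C9, N6, O8, with a positive formal charge on N6 and a negative one on O8. Two bonds form, C9-C2 and O8-C7, so the nitrile oxide carbon joins the substituted alkene carbon and the oxygen joins the methylene end. No bond is drawn as breaking outright: C2-C7 drops to a single bond, and C9-N6, drawn triple in the nitrile oxide, is drawn double in the product. The one group that is changed stands directly on C9, an atom that gains a bond: a bromine atom in the bromo member, an ethyl group in the ethyl member. Each product is an uncharged isoxazoline, a five-membered ring of C2, C9, N6, O8 and C7, in which C2 has four carbon neighbours.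

A barrier means, for both members, the height above the separated molecules; all barriers here are electronic energies in the gas phase; no structure is optimised anew for either level: the geometries are those of B3LYP-D3(BJ)/def2-SVP; no lower barrier is named where the two lie within 1.0 kcal/mol.

For the bromo member the barrier at B3LYP/def2-SVP is 15.5 kcal/mol, for the ethyl member it is 21.1 kcal/mol; the gap is 5.6 kcal/mol, and the lower barrier is the bromo member's.

At B3LYP-D3(BJ)/def2-SVP, the bromo member has a barrier of 7.7 kcal/mol and the ethyl member one of 13.2 kcal/mol: the two lie 5.5 kcal/mol apart, and the bromo member has the lower barrier.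

Going from B3LYP/def2-SVP to B3LYP-D3(BJ)/def2-SVP, the barrier of the bromo member moves by -7.8 kcal/mol, that of the ethyl member by -7.9 kcal/mol; taken as the ethyl member's barrier less the bromo member's, the gap is +5.6 kcal/mol at B3LYP/def2-SVP and +5.5 kcal/mol at B3LYP-D3(BJ)/def2-SVP, a move of 0.1 kcal/mol.

Across 781 counted pairs of 884 reactions in this class, barriers move by 7.6 kcal/mol in the median, gaps by 0.5 kcal/mol, each taken without its sign; in eight of ten pairs the gap moves by 1.2 kcal/mol at most; where the gap is called at B3LYP/def2-SVP, in 420 pairs, the order holds at B3LYP-D3(BJ)/def2-SVP in 353, turns in 8 and is too close to call in 59; the count holds this pair too.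

As for a further pair of this class, the gap at B3LYP/def2-SVP stands for the gap at B3LYP-D3(BJ)/def2-SVP, give or take 1.2 kcal/mol in eight cases of ten; against a gap's 0.5 kcal/mol, a barrier's own median move is 7.6 kcal/mol: twice as much or more; the 1.2 kcal/mol comes from the spread of the gaps' moves and holds nothing of the error of either level.

This pair's own move of the gap, 0.1 kcal/mol, lies within the 1.2 kcal/mol of eight in ten; the bromo member has the lower barrier at B3LYP/def2-SVP and at B3LYP-D3(BJ)/def2-SVP alike: the order holds.

How often such an estimate holds was counted on some computed cases of the class; for further cases it may hold less often.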